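What sits at the reacting atoms of this molecule, and which bonds change when it comes apart?

Good question; start with the drawing and the groups at those atoms: `N#Cc1ccc([C@@:4]2(C(F)(F)F)[CH2:2][C:8](=O)[O:5]2)cc1>>N#Cc1ccc([C:4](C(F)(F)F)=[CH2:2])cc1.O=[C:8]=[O:5]`. As drawn, from left to right, this step is a loss of carbon dioxide from a beta-lactone ([2+2] cycloreversion to an alkene).

C4 carries four different partners: the trifluoromethyl group, a benzene ring with a cyano group para to C4, the oxygen O5 and the methylene carbon C2. Its configuration is drawn as defined. C2 bears two hydrogens and links C4 to C8. C8 is the carbonyl carbon of the lactone: it holds a doubly bonded oxygen, and its single bonds go to C2 and O5. O5 bridges C8 and C4.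

The lactone ring has four members, in the sequence C4, C2, C8, O5.

Now take the bonds one at a time. Two bonds break, C2-C8 and C4-O5, and these two share no atom. Their loss divides the ring into a pair of two-atom fragments, one holding C2 and C4, the other holding C8 and O5. C2-C4 rises to a double bond. O5-C8 rises to a double bond. In the carbon dioxide, C8 stands between O5 and the former carbonyl oxygen, with a double bond to each. In the alkene, C2 is a methylene end, and C4 has three partners, with no stereocentre left there.

As its zero a barrier has the reactant at its lowest located minimum; every structure stays as optimised in the gas phase; a solvent model changes the energy alone; the level is B3LYP-D3(BJ)/def2-SVP throughout, and the kind of energy is electronic. The barrier of this step is 39.2 kcal/mol in the gas phase, 36.5 kcal/mol in a conductor-like polarizable continuum model of acetonitrile; that makes a shift of -2.7 kcal/mol. Looking at all 172 counted steps of this class, the barrier shifts by a median of -4.1 kcal/mol, in eight of ten steps by -6.8 kcal/mol to -0.6 kcal/mol; this step is one of the counted; it lies within that span. As for a further step of this class, the class's rule gives that step's barrier in the conductor-like model of acetonitrile as the one in the gas phase less 4.1 kcal/mol, plus or minus 3.5 kcal/mol, the span's greatest distance from the median; the margin tells how well the one medium's barrier can stand in for the other's, nothing on the continuum model's accuracy; at 3.5 kcal/mol the margin is over half of the median's 4.1 kcal/mol: the rule says which way the barrier shifts rather than how far. With this step's own numbers the rule reads 39.2 kcal/mol less 4.1 kcal/mol, or 35.1 kcal/mol; in the conductor-like model of acetonitrile the calculation finds 36.5 kcal/mol, so that 1.4 kcal/mol lies between the two, inside the margin; without the 4.1 kcal/mol of the rule the gap is 2.7 kcal/mol. On the same geometries the more reliable ωB97M-V/def2-TZVP gives this step a gas-phase barrier of 47.3 kcal/mol.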